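The reaction as drawn is `c1cc(OC)[c:4](OCCO)[cH:5][c:1]1C(=O)Nc1sc(cc1)Cc1cccc(c1)C(F)(F)F.[CH3:2]>>c1cc(Cc2sc(cc2)NC(=O)[C:1]2[C@@H:5]([C:4](OCCO)=C(C=C2)OC)[CH3:2])cc(C(F)(F)F)c1`. On seeing these structures the forecaster reasoned that the methyl radical would attack C5 and form a new carbon-carbon bond. It reasoned that the ring would give up its aromatic stabilisation and that the new bond should largely repay that cost. It pictured a ring radical that would carry spin on C1 and C4. For a plain benzene ring the forecaster assumed an electronic and enthalpic cost as the baseline. The amide carbonyl on C1 was expected to stabilise the forming radical by delocalisation. The alkoxy oxygen on C4 should add a further donor stabilisation. Both groups should lower the barrier relative to benzene. The forecaster judged that a free energy counted from separated species would carry a further penalty for joining two fragments. It reasoned that the methyl radical would lose its translational and rotational freedom. The forecaster concluded that this penalty would come on top of the electronic cost to give the free-energy barrier. The forecaster reasoned that the step would release energy and that the transition state should be early. It expected C5-C2 to remain long at that point.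

The drawing shows an addition of a small carbon radical to a ring carbon of a six-membered aromatic ring. In the substrate, C5 carries a hydrogen and stands between C1, which bears the amide carbonyl group, and C4, which bears the hydroxyethoxy group. As drawn, C5-C2 forms, and C1-C5 and C5-C4 drop to single bonds. The product carries the hydrogen and the methyl carbon C2 on C5, and the unpaired electron is drawn on C1.

For the energies, values are gas-phase free energy (low modes after Grimme, 298 K, 1 atm), counted from the isolated molecules. Structures and energies come from a neural network potential named OrbMol v2. The computation gives a barrier of 17.8 kcal/mol. The blind forecast of 16.5 kcal/mol for the barrier lies 1.3 kcal/mol under the calculated value. The balance of the whole step is a reaction energy of -3.8 kcal/mol, between the isolated, relaxed molecules of the two sides. The barrier comes from one initial conformer.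

The geometry comes next, with the two ring bonds at C5. The ring has C1-C5 measuring 1.40 Å at the reactant end and C5-C4 at 1.38 Å at the path's start. Then come C1-C5 at 1.42 Å at the saddle point and C5-C4 at 1.40 Å at the saddle point. The ring of the radical shows C1-C5 at 1.50 Å in the path's last minimum and C5-C4 at 1.50 Å at the end of the path. The new bond between C5 and the methyl carbon appears as C5-C2 at 1.55 Å in the path's last minimum and as C5-C2 at 2.19 Å in the transition structure. The forecast of 2.30 Å for C5-C2 is 0.11 Å longer than the calculated value. The potential imitates ωB97M-V/def2-TZVPD. A shift fitted to DFT on similar steps raised the energy of the separated reactants by four tenths of a kcal/mol.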